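`CCC(=O)[C:3]1=[C:2](Cl)[CH2:9][S:5](=O)(=O)[CH2:7]1`

Let us start with what sits where on the board. The reactant is a five-membered ring. Going round it we meet C3, C2, C9, S5 and C7, and then we are back at C3. C3 carries a propanoyl group, and C2 carries a chlorine atom. These two carbons are joined by the ring's one double bond. C9 and C7 are plain methylene carbons, and each is bonded to S5, which carries two oxygens. So the sulfur has a methylene carbon on either side, and beyond each methylene stands a substituted alkene carbon: C7 has the propanoyl-bearing C3 as its neighbour, and C9 has the chlorine-bearing C2. The ring reads differently from its two sides. Here is the reaction as drawn: `CCC(=O)[C:3]1=[C:2](Cl)[CH2:9][S:5](=O)(=O)[CH2:7]1>>CCC(=O)[C:3]([C:2](Cl)=[CH2:9])=[CH2:7].O=[S:5]=O`. As drawn, from left to right, this step is a cheletropic loss of sulfur dioxide from a 3-sulfolene to a diene.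

Let us read across the arrow. C9-S5 and C7-S5 break. C9-C2 and C3-C7 rise to a double bond, and C2-C3 drops to a single bond. S5 leaves with both its oxygens, and the four carbons remain as one chain, with the chlorine still on C2 and the propanoyl group still on C3.

Before any number goes on the board, let us hear what a forecaster with only these structures would say. The forecaster pictured both carbon-sulfur bonds lengthening in a single pericyclic transition state. There should be no intermediate on the way, so the path should run in one stage. The forecaster reasoned that the two ends of the ring would not behave alike. Both substituents should stabilise the developing diene by conjugation, and the carbonyl group should do it more strongly. The forecaster argued that loosening C7-S5 would build the new double bond at C3-C7 in conjugation with the carbonyl group. It expected C7-S5 to change before C9-S5. The forecaster thought that the acyl and chloro groups would lower the barrier somewhat below that of the bare ring. It reasoned that they should stabilise the diene-like transition state. The forecaster reasoned that trading one ring for two separate molecules would cost energy overall. It judged that the transition state would be central, with both carbon-sulfur bonds stretched.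

Now we follow the atoms. Two conventions go up in the corner of the board. What follows is electronic energy at B3LYP-D3(BJ)/def2-SVP in the gas phase wherever nothing else is named, with each barrier counted from the minimum at the reactant end of the path. The bond orders are of Wiberg's kind, in the IAO basis.

We put a finger on the path and look at the two bonds to sulfur, how long each is and what bond order each has. 1% into the stretch of the path in which the bonds change, the electronic energy at B3LYP-D3(BJ)/def2-SVP in the gas phase stands at 6.5 kcal/mol above the minimum at the reactant end of the path; C9-S5 is 1.87 Å long (bond order 0.70), C7-S5 is 1.87 Å long (0.70).

Now we move the finger on to the highest point of the path. Where does the transition state lie? The transition state lies at 51% of the stretch of the path in which the bonds change. What do the two bonds to sulfur look like at that point? 51% into the stretch of the path in which the bonds change, the electronic energy at B3LYP-D3(BJ)/def2-SVP in the gas phase stands at 20.1 kcal/mol above the minimum at the reactant end of the path; C9-S5 is 2.22 Å long (bond order 0.40), C7-S5 is 2.40 Å long (0.30). Concerning its place on the path, the blind forecast that the transition state would be central holds: judged by how far the bond changes have come, the transition state is central.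

How high does that top stand? The calculation gives a barrier in electronic energy above the minimum at the reactant end of the path at B3LYP-D3(BJ)/def2-SVP in the gas phase that comes to 20.1 kcal/mol. Beside it stands a barrier in electronic energy above the minimum at the reactant end of the path at ωB97M-V/def2-TZVP//B3LYP-D3(BJ)/def2-SVP in the gas phase that comes to 33.7 kcal/mol. On the height, the blind forecast of 33.0 kcal/mol for the barrier in electronic energy above the minimum at the reactant end of the path at B3LYP-D3(BJ)/def2-SVP in the gas phase came out 12.9 kcal/mol too high.

Do C9-S5 and C7-S5 change together or one after the other? C7-S5 reaches half of its change at 44% of the stretch of the path in which the bonds change, and C9-S5 reaches half of its change at 52% of that stretch. Turning to the sequence, the blind forecast that C7-S5 would change before C9-S5 along the path has the numbers leaning in its favour: they put C7-S5 ahead, though not by enough on every measure for a firm call. How many stages does the path have? The forecast that the path would run in one stage holds: the path runs in one stage.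

Past the top, we put the finger down once more and ask what is left of the two bonds to sulfur. 99% into the stretch of the path in which the bonds change, the electronic energy at B3LYP-D3(BJ)/def2-SVP in the gas phase stands at 8.7 kcal/mol above the minimum at the reactant end of the path; C9-S5 is 2.80 Å long (bond order 0.07), C7-S5 is 2.91 Å long (0.04). The point at 99% of that stretch is not the path's end: its energy stands 7.2 kcal/mol above the minimum at the product end of the path. The calculation finds a 1.5 kcal/mol reaction energy in electronic energy between the minima at the two ends of the path at B3LYP-D3(BJ)/def2-SVP in the gas phase. Oxidised sulfur needs a larger basis than def2-SVP. This step's reaction energy is better taken from ωB97M-V/def2-TZVP, which on the same geometries gives +12.9 kcal/mol.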